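Which atoms of these two molecules end up bonded to each other, and what sits on each of them?

Let us go through it patiently, and begin with the groups at the reacting atoms as the drawing has them: `C/[N+:3]([CH2-:6])=[CH:8]/C#N.FC(F)(F)C(F)(F)[CH:2]=[CH2:7]>>C[N:3]1[CH2:6][CH2:7][C@@H:2](C(F)(F)C(F)(F)F)[C@H:8]1C#N`.

The step drawn here, read from left to right, is a 1,3-dipolar cycloaddition of an azomethine ylide to an alkene.

On the left stands the ylide, `[CH2-:6]/[N+:3](C)=[CH:8]\C#N`. Its three-atom stretch runs C6, N3, C8. C8 bears a cyano group and one hydrogen. C6 is a methylene end with two hydrogens and the formal negative charge. The middle atom, N3, bears a methyl group and the formal positive charge, and it is drawn with a double bond to C8. Beside the ylide stands the alkene, `[CH2:7]=[CH:2]C(F)(F)C(F)(F)F`. One end of its double bond, C7, is a methylene end. The other end, C2, bears one hydrogen and a pentafluoroethyl group, a two-carbon chain with five fluorines. On the right stands the product, `C[N:3]1[CH2:6][CH2:7][C@@H:2](C(F)(F)C(F)(F)F)[C@H:8]1C#N`, a single molecule with a five-membered ring made of N3, C6, C7, C2 and C8.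

Two bonds are new on the product side. C8-C2 joins the carbon with the cyano group to the carbon with the pentafluoroethyl group, and those two groups stand on neighbouring ring atoms. C6-C7 joins the two methylene ends. No bond between two atoms is gone outright: C2-C7 drops to a single bond, and N3 and C8 are drawn with a single bond between them. Both formal charges are absent from the product, where N3 is a neutral ring nitrogen with three bonds to carbon. C2 and C8 are each drawn as a stereocentre, with one hydrogen apiece.

A reaction energy is the difference between the separate, relaxed molecules of the two sides; electronic energies in the gas phase are used throughout; only the level of the energy changes: the geometries are those of B3LYP-D3(BJ)/def2-SVP.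

From M06-2X/def2-TZVP to ωB97M-V/def2-TZVP this step's reaction energy goes from -59.7 kcal/mol to -63.8 kcal/mol, a shift of -4.1 kcal/mol.

In this class, with 449 steps counted, the same change of level shifts the reaction energy by -4.5 kcal/mol in the median, by -5.3 kcal/mol to -3.6 kcal/mol in eight of ten; this step is among those counted and lies inside that span.

Given a further step of the class, the estimate of the reaction energy at ωB97M-V/def2-TZVP is the value at M06-2X/def2-TZVP less 4.5 kcal/mol, give or take 0.9 kcal/mol, as far as that span reaches from the median; that margin is on the change of level alone.

Applied to this step, the rule turns -59.7 kcal/mol into -64.2 kcal/mol (less 4.5 kcal/mol), against -63.8 kcal/mol at ωB97M-V/def2-TZVP; 0.4 kcal/mol apart, inside the margin.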